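The formyl member: `CO[C:2]1=[C:5](C=O)[C@H:1]2CC[C@@H:8]1[C:9]2=[O:4]>>CO[C:2]1=[CH:8]CC[CH:1]=[C:5]1C=O.[C-:9]#[O+:4]`

The nitro member: `CO[C:2]1=[C:5]([N+](=O)[O-])[C@H:1]2CC[C@@H:8]1[C:9]2=[O:4]>>CO[C:2]1=[CH:8]CC[CH:1]=[C:5]1[N+](=O)[O-].[C-:9]#[O+:4]`

As drawn, from left to right, either reaction is a cheletropic loss of carbon monoxide from a cyclic ketone to a diene.

What stays the same in both reactions is the carbon skeleton and every bond that changes. Each reactant is a bridged bicyclic ketone: a six-membered carbocycle with two opposite ring atoms spanned by a single carbonyl carbon. C1 and C8 are the bridgehead carbons, C9 is the carbonyl carbon and O4 is its oxygen. One link between the bridgeheads is a pair of methylene groups; the other is the C5-C2 double bond, and C2 carries a methoxy group. In both reactions, C1-C9 and C8-C9 break. C1-C5 rises to a double bond, C2-C8 rises to a double bond, C9-O4 rises to a triple bond, and C5-C2 drops to a single bond. The products are carbon monoxide, made up of C9 and O4, and a cyclic diene that keeps the methoxy group on C2. The one group that is changed stands on C5: a formyl group in the formyl member, a nitro group in the nitro member. C5 itself neither gains nor loses a bond to any atom. It is next to C1, an atom that loses its bond to C9, and the group stays on C5 in the diene.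

The kind of energy and the medium stay the same throughout: electronic energy, in the gas phase; one set of geometries, from B3LYP-D3(BJ)/def2-SVP, serves both levels; either member's barrier starts from the reactant at its lowest located minimum; no lower barrier is named where the two lie within 1.0 kcal/mol.

For the formyl member the barrier at B3LYP-D3(BJ)/def2-SVP is 35.2 kcal/mol, for the nitro member it is 36.6 kcal/mol: the two lie 1.4 kcal/mol apart, and the formyl member has the lower barrier.

At B3LYP-D3(BJ)/def2-TZVP the barrier is 31.5 kcal/mol for the formyl member and 33.0 kcal/mol for the nitro member; between the two lies a gap of 1.5 kcal/mol, the formyl member being the lower.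

With the change of level the formyl member's barrier moves by -3.7 kcal/mol and the nitro member's by -3.6 kcal/mol; taken as the nitro member's barrier less the formyl member's, the gap is +1.4 kcal/mol at B3LYP-D3(BJ)/def2-SVP and +1.5 kcal/mol at B3LYP-D3(BJ)/def2-TZVP, a move of 0.1 kcal/mol.

Across 320 counted pairs of 264 reactions in this class, barriers move by 3.4 kcal/mol in the median, gaps by 0.2 kcal/mol, each taken without its sign; in eight of ten pairs the gap moves by 0.5 kcal/mol at most; among the 131 pairs with a called gap at B3LYP-D3(BJ)/def2-SVP the order is the same at B3LYP-D3(BJ)/def2-TZVP for 107, the other way round for none and too close to call for 24; this pair is one of those counted.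

As for a further pair of this class, carry the gap over from B3LYP-D3(BJ)/def2-SVP to B3LYP-D3(BJ)/def2-TZVP unchanged and allow 0.5 kcal/mol, which covers eight cases of ten; against a gap's 0.2 kcal/mol, a barrier's own median move is 3.4 kcal/mol: twice as much or more; the 0.5 kcal/mol comes from the spread of the gaps' moves and holds nothing of the error of either level.

Here the gap moves by 0.1 kcal/mol and so lies within the 0.5 kcal/mol that eight of ten keep; the order of the two holds, with the formyl member the lower at B3LYP-D3(BJ)/def2-SVP as at B3LYP-D3(BJ)/def2-TZVP.

How often such an estimate holds was counted on some computed cases of the class; for further cases it may hold less often.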